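`C[BH-:6](C)/[O+:8]=[CH:7]/c1ccc(F)cc1`

A: Start with the drawing. B6 bears two methyl groups and H6, and it is bound to O8, with a formal negative charge on boron. O8 carries the formal positive charge and is double-bonded to C7, which bears one hydrogen and a para-fluorophenyl ring. The step reads `C[BH-:6](C)/[O+:8]=[CH:7]/c1ccc(F)cc1>>C[B:6](C)[O:8][CH2:7]c1ccc(F)cc1`.

B: What kind of step is that?

A: The step drawn here, read from left to right, is a hydride shift from boron to carbon in the Lewis adduct of a borane and a carbonyl compound.

B: Which bonds change as drawn?

A: H6-C7 forms and B6-H6 breaks. C7-O8 drops to a single bond. The right-hand side carries no formal charges, and C7 now bears two hydrogens.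

B: What would someone expect from the structures alone?

A: The forecaster reasoned that the two methyl groups made H6 easy to release. It reasoned that the cationic oxygen made C7 strongly electrophilic. It judged that the fluorophenyl ring would do little to slow the transfer. The forecaster thought that H6 had only two bonds to span. It expected little reorganization beyond the migration of H6.

B: And the energy of the whole step?

A: The forecaster reasoned that weak bonds were traded for strong ones. It expected a strong B6-O8 bond and a strong H6-C7 bond to replace a weak boron-hydrogen bond and a carbon-oxygen pi bond. Lone-pair donation from O8 into the empty p orbital of B6 was thought to add to that. It expected further stabilization from the loss of charge separation in a neutral product.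

B: So how high is the climb in the calculation?

A: Barriers are counted from the reactant at its lowest located minimum; unless something else is named they are given in electronic energy, in the gas phase, at ωB97M-V/def2-TZVP//B3LYP-D3(BJ)/def2-SVP. The saddle point of the step stands at a barrier of 12.2 kcal/mol in electronic energy above the reactant at its lowest located minimum at ωB97M-V/def2-TZVP//B3LYP-D3(BJ)/def2-SVP in the gas phase. The blind forecast of 8.0 kcal/mol for the barrier in electronic energy above the reactant at its lowest located minimum at ωB97M-V/def2-TZVP//B3LYP-D3(BJ)/def2-SVP in the gas phase lies 4.2 kcal/mol under the calculated value.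

B: What do other levels give on the same geometries?

A: On the geometries optimised at B3LYP-D3(BJ)/def2-SVP, the saddle point's and those of the minima on both sides, the barrier in electronic energy above the reactant at its lowest located minimum in the gas phase comes to 13.0 kcal/mol at B3LYP-D3(BJ)/def2-SVP, 12.8 kcal/mol at B3LYP-D3(BJ)/6-31G(d), 10.8 kcal/mol at PBE0-D3(BJ)/def2-TZVP and 12.2 kcal/mol at ωB97M-V/def2-TZVP.

B: And measured against the level of the geometries?

A: In electronic energy in the gas phase, the change from B3LYP-D3(BJ)/def2-SVP to B3LYP-D3(BJ)/6-31G(d)//B3LYP-D3(BJ)/def2-SVP moves the barrier, counted from the reactant at its lowest located minimum, by 0.2 kcal/mol, which counts as about the same. In electronic energy in the gas phase, the change from B3LYP-D3(BJ)/def2-SVP to PBE0-D3(BJ)/def2-TZVP//B3LYP-D3(BJ)/def2-SVP lowers the barrier, counted from the reactant at its lowest located minimum, by 2.2 kcal/mol.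

B: Where does the step lead?

A: The path ends with a reaction energy in electronic energy between the minima at the two ends of the path at B3LYP-D3(BJ)/def2-SVP in the gas phase that comes to -38.7 kcal/mol. Next comes a reaction energy in electronic energy between the minima at the two ends of the path at ωB97M-V/def2-TZVP//B3LYP-D3(BJ)/def2-SVP in the gas phase that comes to -40.8 kcal/mol. The calculation also has a reaction energy in electronic energy between the separate, relaxed molecules of the two sides at ωB97M-V/def2-TZVP//B3LYP-D3(BJ)/def2-SVP in the gas phase that comes to -40.8 kcal/mol. The blind forecast of -45.0 kcal/mol for the reaction energy in electronic energy between the separate, relaxed molecules of the two sides at ωB97M-V/def2-TZVP//B3LYP-D3(BJ)/def2-SVP in the gas phase lies 4.2 kcal/mol under the calculated value.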